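Exam question: what does "the barrier" of this ring closure mean, and how high is it?

The reaction as drawn is `C/[N:8]=[C:7](\C1CC1)[N-:5][N+:9]#[C:4]C1CCC1>>C[n:8]1[c:7](C2CC2)[n:5][n:9][c:4]1C1CCC1`. C4 carries a cyclobutane ring and is triply bonded to N9, which bears a positive charge. N9 is joined to N5, which bears a negative charge. N5 is joined to C7, and C7 carries a cyclopropane ring and is double-bonded to N8, which carries a methyl group. The two ends of this chain, N8 and C4, are linked through C7, N5 and N9, and C4-N8 is the bond that forms. The product has a new ring of five members, three of them nitrogen, and it has no formal charges. It keeps the methyl group on N8, the cyclopropane ring on C7 and the cyclobutane ring on C4. As drawn, from left to right, this step is a ring closure of an N-imidoyl nitrile imine to a 4H-1,2,4-triazole.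

How high is the saddle point on the way to that ring? From which minimum is its height counted? How far does the number move when the same geometries go to other levels?

To begin, the level is ωB97M-V/def2-TZVP//B3LYP-D3(BJ)/def2-SVP in the gas phase, the energies are given in electronic energy and a barrier is counted from the reactant at its lowest located minimum, unless something else is named. The calculation gives a 3.6 kcal/mol barrier at ωB97M-V/def2-TZVP//B3LYP-D3(BJ)/def2-SVP in the gas phase, in electronic energy, above the reactant at its lowest located minimum.

The minimum at the reactant end of the path is a starting point of its own. Counted from there, the ring closure has a 3.3 kcal/mol barrier at ωB97M-V/def2-TZVP//B3LYP-D3(BJ)/def2-SVP in the gas phase, in electronic energy, above the minimum at the reactant end of the path.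

Now the level of theory. Keeping the structures of the saddle point and of the minima on both sides as B3LYP-D3(BJ)/def2-SVP gave them, the barrier in electronic energy above the reactant at its lowest located minimum in the gas phase is 4.9 kcal/mol at B3LYP-D3(BJ)/def2-SVP, 4.4 kcal/mol at B3LYP/6-31G(d), 5.6 kcal/mol at M06-2X/def2-TZVP, 4.8 kcal/mol at PBE0-D3(BJ)/def2-SVP and 3.6 kcal/mol at ωB97M-V/def2-TZVP. Three of these values can each be set beside the value at the level that produced the geometries. Going from B3LYP-D3(BJ)/def2-SVP to B3LYP/6-31G(d)//B3LYP-D3(BJ)/def2-SVP, in electronic energy in the gas phase, moves the barrier, counted from the reactant at its lowest located minimum, by 0.5 kcal/mol: the two values count as about the same. The second comparison runs in parallel: going from B3LYP-D3(BJ)/def2-SVP to M06-2X/def2-TZVP//B3LYP-D3(BJ)/def2-SVP, in electronic energy in the gas phase, moves the barrier, counted from the reactant at its lowest located minimum, by 0.7 kcal/mol: the two values count as about the same. The third comparison completes the row: going from B3LYP-D3(BJ)/def2-SVP to PBE0-D3(BJ)/def2-SVP//B3LYP-D3(BJ)/def2-SVP, in electronic energy in the gas phase, moves the barrier, counted from the reactant at its lowest located minimum, by 0.1 kcal/mol: the two values count as about the same.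

The step ends at the ring product `Cn1c(C2CCC2)nnc1C1CC1`. The ring closure has a -63.5 kcal/mol reaction energy at ωB97M-V/def2-TZVP//B3LYP-D3(BJ)/def2-SVP in the gas phase, in electronic energy, between the minima at the two ends of the path. The step shows a -56.8 kcal/mol reaction energy at B3LYP-D3(BJ)/def2-SVP in the gas phase, in electronic energy, between the minima at the two ends of the path.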